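Given one azomethine ylide and one unsymmetrical alkyne, how much does it matter which end of the alkyne meets which end of the ylide?

The ylide `CC/[CH:9]=[N+:3](\C)[CH2-:5]` has N3 in the middle, with a formal positive charge and a methyl group. On one side of N3 stands C5, a methylene end with a formal negative charge. On the other side stands C9, which carries an ethyl group and a hydrogen and is drawn double-bonded to N3. The alkyne `CC[C:7]#[C:8]C` has an ethyl group on C7 and a methyl group on C8, and neither alkyne carbon carries a hydrogen. Each carbon end of the ylide has to find one alkyne carbon, and there are two ways of pairing them.

Path 2 is drawn as `CC/[CH:9]=[N+:3](\C)[CH2-:5].CC[C:7]#[C:8]C>>CC[C@H:9]1[N:3](C)[CH2:5][C:8](C)=[C:7]1CC`; here C9-C7 and C5-C8 form. Path 1 is drawn as `CC/[CH:9]=[N+:3](\C)[CH2-:5].CC[C:7]#[C:8]C>>CC[C@@H:9]1[N:3](C)[CH2:5][C:7](CC)=[C:8]1C`; here C9-C8 and C5-C7 form. Each pairing gives a five-membered ring holding N3, C5, C7, C8 and C9. In both drawn products, C9-N3 drops to a single bond and C7-C8 drops to a double bond. C9 ends up as a ring carbon bearing a hydrogen, the ethyl group, N3 and one alkyne carbon, while C5 ends up as a ring methylene between N3 and the other alkyne carbon.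

The two products, `CC[C:7]1=[C:8](C)[CH2:5][N:3](C)[C@@H:9]1CC` from path 2 and `CC[C:7]1=[C:8](C)[C@H:9](CC)[N:3](C)[CH2:5]1` from path 1, differ in the placing of the substituents on the ring double bond. In the product of path 2, the ethyl-bearing C7 is bonded to C9 and the methyl-bearing C8 to C5. In the product of path 1, the methyl-bearing C8 is bonded to C9 and the ethyl-bearing C7 to C5.

Three questions stand open. How far have the new bonds come at each transition state? What barrier does each pairing have? And in which features, if any, do the two transition states differ?

Some definitions come in here: the charges are IAO charges and the bond orders are of Wiberg's kind, in the IAO basis, at B3LYP-D3(BJ)/def2-SVP. Path 2 comes to a ring of five reacting atoms with C9-C7 at 2.57 Å and C5-C8 at 2.52 Å at the transition state of path 2. Path 1 also has a ring of five reacting atoms, with C9-C8 at 2.58 Å and C5-C7 at 2.51 Å at the transition state of path 1. As for the position of these saddle points along the reaction, the transition state is early in both paths.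

How high do the two saddle points lie? For all energies in this discussion, energies are given in electronic energy at ωB97M-V/def2-TZVP//B3LYP-D3(BJ)/def2-SVP in the gas phase and a barrier is counted from the separated molecules, unless something else is named. For the two pairings, the barrier in electronic energy above the separated molecules at ωB97M-V/def2-TZVP//B3LYP-D3(BJ)/def2-SVP in the gas phase on path 1, 0.8 kcal/mol, and that on path 2, 0.8 kcal/mol, are about the same. Set as a gap, the barrier in electronic energy above the separated molecules at ωB97M-V/def2-TZVP//B3LYP-D3(BJ)/def2-SVP in the gas phase of path 2 and that of path 1 lie 0.0 kcal/mol apart, which counts as about the same. On the choice of pairing, path 2 and path 1 lie too close to name a winner.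

Do the two transition states differ in how the pair of new bonds shares the work? At the transition state of path 2, C5-C8 and C9-C7 are about equally far along, and at the transition state of path 1, C5-C7 and C9-C8 are about equally far along.

The charges come next, beginning with the two carbon ends of the ylide, which are present in both pairings: the two paths are about the same in the charge on C9 and the charge on C5, all at the transition state. The alkyne carbons are the atoms whose partners change, with C7 meeting C9 on path 2 and C5 on path 1. Path 2 shows a charge of -0.11 e on C7 at the transition state of path 2 and a charge of -0.08 e on C8. Path 1 shows a charge of -0.09 e on C7 at the transition state of path 1 and a charge of -0.10 e on C8.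

Do the two ring products tell the paths apart in energy? For the full reaction, the reaction energy in electronic energy between the separate, relaxed molecules of the two sides at ωB97M-V/def2-TZVP//B3LYP-D3(BJ)/def2-SVP in the gas phase on path 1, -90.7 kcal/mol, and that on path 2, -90.9 kcal/mol, are about the same.

Does the picture of the barriers hang on the method used for the energies? The barrier in electronic energy above the separated molecules at B3LYP-D3(BJ)/def2-SVP in the gas phase on path 1, -1.4 kcal/mol, and that on path 2, -1.4 kcal/mol, are about the same.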